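Let us start with what the forecaster could see: two structures, the bonds that change, and the question it was asked. It could see no number of the calculation, so it had no energy, no length and no bond order to lean on. We put the same drawing on the board, and we keep to it for a while.

The reaction as drawn is `C1CC1[C:9]#[N+:1][O-:8].CC[C:7]#[C:4]C>>CC[c:7]1[c:9](C2CC2)[n:1][o:8][c:4]1C`.

As drawn, from left to right, this step is a 1,3-dipolar cycloaddition of a nitrile oxide to an alkyne.

Partner A is `[O-:8][N+:1]#[C:9]C1CC1`, which bears N1, O8 and C9, and partner B is `C[C:4]#[C:7]CC`, which bears C4 and C7.

Let us read the drawing slowly. C9 is joined to N1 and carries the cyclopropyl ring. N1 is joined to O8, and the two bear the formal positive and negative charges. In partner B a triple bond joins C4 and C7, with a methyl group on C4 and an ethyl group on C7. Two bonds form, C9-C7 and O8-C4, and the product has a five-membered ring made of C9, N1, O8, C4 and C7.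

Now the forecaster's reasoning, in brief. The forecaster reasoned that the step should release a great deal of energy as the ring closes. It concluded that the transition state should be early, with both new bonds still long. It expected the new carbon-carbon distance to be a little shorter than the carbon-oxygen one, because carbon-to-carbon overlap should be larger. Both distances were expected to lie in the range of early transition states, and it guessed a value for each. The forecaster reasoned that an alkyne with a group on each end should react somewhat less readily than a terminal one. It expected a barrier a bit above those of terminal alkynes, and it put a figure on that.

With that on the board, we turn to the calculation. It locates a saddle point with a single imaginary frequency of 400i cm-1. The path runs in one stage.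

We begin with the geometry of that saddle point. The optimised structure has C9-C7 measuring 2.24 Å at the transition state. The forecast of 2.25 Å for C9-C7 was 0.01 Å too long, which counts as a hit.

The carbon-oxygen contact comes next, with O8-C4 measuring 2.37 Å. The forecast of 2.36 Å for O8-C4 was 0.01 Å too short, which counts as a hit.

For comparison, we write beside these C9-C7 measuring 1.44 Å at the product end of the path and O8-C4 measuring 1.35 Å.

Lengths alone leave us wanting a second yardstick for bonds and atoms: charges are IAO charges and bond orders are Wiberg bond orders in the IAO basis, at B3LYP-D3(BJ)/def2-SVP. The two new bonds show a C9-C7 bond order of 0.25 at the transition state and an O8-C4 bond order of 0.18. Within the old framework of the partners we find an N1-O8 bond order of 1.40, a C9-N1 bond order of 2.11 and a C7-C4 bond order of 2.54.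

Let us look at the two atoms that meet at the oxygen end. O8 has -0.39 e on O8 at the reactant end of the path, then -0.34 e on O8 at the transition state. C4 has -0.05 e on C4 at the reactant end of the path, then -0.01 e on C4 at the transition state.

What is the motion across the saddle point? C9-C7 makes up 66% of the stretching of the two forming bonds in the imaginary mode, and O8-C4 makes up 34% of the stretching of the two forming bonds in the imaginary mode.

How far along is the step at this point? C9-C7 has made 21% of its change in bond order at the transition state, and O8-C4 has made 16% of its change in bond order. On average the two forming bonds stand at 18% of their change in bond order. The blind forecast that the transition state would be early holds: the saddle point is early.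

Now we can come to the energies. Here the level is ωB97M-V/def2-TZVP//B3LYP-D3(BJ)/def2-SVP in the gas phase, energies are told in electronic energy with zero-point energy and a barrier is measured from the separated molecules, save where something else is named. The two ends of the step are separated by a reaction energy that comes to -79.3 kcal/mol between the separate, relaxed molecules of the two sides, in electronic energy with zero-point energy at ωB97M-V/def2-TZVP//B3LYP-D3(BJ)/def2-SVP in the gas phase.

What does the climb consist of? We look at the frontier orbitals of the two partners. The gap from the HOMO of partner B to the LUMO of partner A at B3LYP-D3(BJ)/def2-SVP, 7.2 eV, is smaller than the gap from the HOMO of partner A to the LUMO of partner B at B3LYP-D3(BJ)/def2-SVP, 7.8 eV.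

Then we bend each partner on its own. Partner A needs 17.2 kcal/mol of electronic energy to distort partner A into its transition-state shape at B3LYP-D3(BJ)/def2-SVP in the gas phase. Partner B needs 7.6 kcal/mol of electronic energy to distort partner B into its transition-state shape at B3LYP-D3(BJ)/def2-SVP in the gas phase. Bringing the two bent molecules into contact gives an electronic interaction energy of -13.1 kcal/mol between the two distorted partners at the transition state at B3LYP-D3(BJ)/def2-SVP in the gas phase. The 17.2 kcal/mol of electronic energy to distort partner A, the 7.6 kcal/mol of electronic energy to distort partner B and the electronic interaction energy of -13.1 kcal/mol between them add up to the barrier of 11.7 kcal/mol in electronic energy above the separated molecules at B3LYP-D3(BJ)/def2-SVP in the gas phase.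

The last thing on the board is the height of the barrier across the methods we have. Keeping the structures of the saddle point and of the minima on both sides as B3LYP-D3(BJ)/def2-SVP gave them, the barrier in electronic energy with zero-point energy above the separated molecules in the gas phase is 12.5 kcal/mol at B3LYP-D3(BJ)/def2-SVP, 17.7 kcal/mol at M06-2X/6-311+G(d,p), 16.0 kcal/mol at M06-2X/6-31G(d), 13.1 kcal/mol at PBE0-D3(BJ)/def2-SVP and 16.6 kcal/mol at ωB97M-V/def2-TZVP. The blind forecast of 12.5 kcal/mol for the barrier in electronic energy with zero-point energy above the separated molecules at ωB97M-V/def2-TZVP//B3LYP-D3(BJ)/def2-SVP in the gas phase was 4.1 kcal/mol too low.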